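`[CH3:4][OH:6].COC(=O)C[N:7]=[CH2:2]>>[CH2:4]=[O:6].COC(=O)C[NH:7][CH3:2]`

`[CH3:4][OH:6].CC(C)[N:7]=[CH2:2]>>[CH2:4]=[O:6].CC(C)[NH:7][CH3:2]`

One class holds both reactions shown: taken from left to right as drawn, either one is an uncatalysed transfer of two hydrogens from an alcohol to an imine.

Both reactions have methanol on the left-hand side and formaldehyde on the right-hand side. In both, the second left-hand molecule is an imine whose methylene carbon is C2, and the second right-hand molecule is a secondary amine. The right-hand side has H4-C2 and H6-N7, two bonds absent from the left-hand side; H4-C4 and O6-H6 are gone. C4-O6 rises to a double bond, and C2-N7 drops to a single bond. The one changed group is the substituent on N7: (methoxycarbonyl)methyl in the (methoxycarbonyl)methyl member, isopropyl in the isopropyl member. On both sides of each reaction this group sits directly on N7, an atom whose bonds change. In the (methoxycarbonyl)methyl member its ester carbonyl lies further off, one methylene carbon away from N7.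

The level B3LYP-D3(BJ)/def2-SVP and the gas phase are common to the four reaction energies; the four numbers rest on the structures optimised at B3LYP-D3(BJ)/def2-SVP, on which the harmonic frequencies are computed at the same level; either member's reaction energy is a difference between the separate, relaxed molecules of the two sides: right-hand side less left-hand side; lower means more negative or less positive, and a lower member is named only where the two differ by more than 1.0 kcal/mol; a molecule's zero-point-corrected energy takes in, beside the electronic energy, the energy that its harmonic vibrations keep at absolute zero.

In electronic energy the reaction energy of the (methoxycarbonyl)methyl member is -8.3 kcal/mol and that of the isopropyl member -3.7 kcal/mol: a difference of 4.6 kcal/mol, and the (methoxycarbonyl)methyl member lies lower.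

The (methoxycarbonyl)methyl member's reaction energy in the zero-point-corrected energy amounts to -8.5 kcal/mol, the isopropyl member's to -4.0 kcal/mol: a difference of 4.5 kcal/mol, and the (methoxycarbonyl)methyl member lies lower.

Subtracting the (methoxycarbonyl)methyl member's reaction energy from the isopropyl member's gives the energy of a formal exchange: the isopropyl member's reaction forwards, the (methoxycarbonyl)methyl member's backwards.

The (methoxycarbonyl)methyl member's reaction energy shifts by -0.2 kcal/mol between electronic energy and the zero-point-corrected energy; the isopropyl member's shifts by -0.3 kcal/mol; the difference reads +4.6 kcal/mol in electronic energy and +4.5 kcal/mol in the zero-point-corrected energy and so changes by 0.1 kcal/mol.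

Within the class (136 counted pairs from 126 reactions), signs aside, the median is 0.3 kcal/mol for a reaction energy's shift and 0.2 kcal/mol for a difference's change, and 0.3 kcal/mol bounds the change in eight pairs out of ten; ranking is possible in electronic energy for 93 pairs: in the zero-point-corrected energy the ranking comes out the same in 92, opposite in none, too close to call in 1; this pair is one of the pairs counted for the class.

Looking ahead to the next pair of this class, estimate the difference in the zero-point-corrected energy by the one in electronic energy; eight times out of ten the two lie within 0.3 kcal/mol; of the 93 ranked pairs the ranking survives in 92; single reaction energies are shifted more, but less than twice as much: 0.3 kcal/mol against 0.2 kcal/mol in the median; the accuracy of the harmonic treatment is not what these counts test.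

This pair: a change of 0.1 kcal/mol in the difference, within the 0.3 kcal/mol that covers eight pairs in ten; and the (methoxycarbonyl)methyl member keeps the lower reaction energy from electronic energy to the zero-point-corrected energy.

How often such an estimate holds was counted on some computed cases of the class; for further cases it may hold less often.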